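`CCC/[CH:6]=[CH:2]\[CH2:1][B:7](C)C`

Bonds to keep straight here: B7-C6 has to be made and B7-C1 has to be broken, in `CCC/[CH:6]=[CH:2]\[CH2:1][B:7](C)C>>CCC[C@H:6]([CH:2]=[CH2:1])[B:7](C)C`. As drawn, from left to right, this step is a 1,3-borotropic shift of an allylboron compound.

Left side first: an open chain, neutral, with three carbons on boron. B7 carries two methyl groups and the methylene carbon C1. C1 bears two hydrogens and is joined to C2. C2 bears one hydrogen and is double-bonded to C6. C6 bears one hydrogen and a propyl chain. The C2-C6 double bond is drawn cis: the propyl chain on C6 and the methylene C1 on C2 stand on the same side of it. This molecule has no stereocentre, and there is no ring on either side of the arrow.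

Four atoms take part: B7, C1, C2 and C6. The three carbons form a unit with C2 in the middle, and boron is bound to C1 on the left and to C6 on the right. The two methyl groups stay on B7 and the propyl chain stays on C6, so none of those bonds is touched. B7-C6 forms and B7-C1 breaks. In the same step, C1-C2 rises to a double bond and C2-C6 drops to a single bond.

New in the product are the B7-C6 bond and a terminal C1-C2 double bond. C1 now bears two hydrogens and no boron. C6 now bears four different groups: boron, hydrogen, the propyl chain and the vinyl carbon C2. That makes C6 a stereocentre, drawn with one defined configuration.

On geometries from B3LYP-D3(BJ)/def2-SVP throughout: electronic energies in the gas phase, with barriers from the reactant at its lowest located minimum. Between B3LYP-D3(BJ)/def2-SVP and ωB97M-V/def2-TZVP this step's barrier moves by -2.6 kcal/mol: from 17.1 kcal/mol to 14.5 kcal/mol. Over 131 steps of the class, computed alike, that change has a median of -1.6 kcal/mol; its middle eight tenths run from -2.9 kcal/mol to -0.5 kcal/mol: this step lies inside that span. For a next step of this class computed alike: add the class's median to the barrier at B3LYP-D3(BJ)/def2-SVP and allow for 1.3 kcal/mol: in eight of ten or more of these steps the sum lay that near the barrier at ωB97M-V/def2-TZVP. For this step too the sum came within the allowance: 15.5 kcal/mol, 1.0 kcal/mol from its barrier at ωB97M-V/def2-TZVP; taken as it is, the barrier at B3LYP-D3(BJ)/def2-SVP misses that at ωB97M-V/def2-TZVP by 2.6 kcal/mol; this step is one of the 131 steps counted.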